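`F/[CH:5]=[CH:1]/[CH:8]=[CH2:6].C1COC([CH:9]=[O:7])O1`

Fluorine sits on C5, at one end of the diene `[CH2:6]=[CH:8]/[CH:1]=[CH:5]/F`, and the other end, C6, is a bare methylene end. The aldehyde `[O:7]=[CH:9]C1OCCO1` offers C9 and O7, and C9 bears the 1,3-dioxolan-2-yl group. The reaction as drawn is `F/[CH:5]=[CH:1]/[CH:8]=[CH2:6].C1COC([CH:9]=[O:7])O1>>F[C@@H:5]1[CH:1]=[CH:8][CH2:6][C@H:9](C2OCCO2)[O:7]1`. C6-C9 and C5-O7 form, closing a ring of six atoms. C1-C5, C6-C8 and C9-O7 each drop to a single bond, and C8-C1 rises to a double bond. The second member keeps the diene and puts a 3-cyanophenyl group on C9, as in the aldehyde `N#Cc1cccc([CH:9]=[O:7])c1`. The one change therefore sits on C9 itself, an atom that gains a bond.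

The forecaster reasoned that fluorine would make the diene the electron-rich partner. It expected the barrier to depend on how low the empty carbonyl orbital of the aldehyde would lie. The forecaster thought that conjugation with the ring and the pull of the cyano group would lower that orbital and make C9 more electrophilic. The 1,3-dioxolan-2-yl group would withdraw inductively, the forecaster argued, with no π system to offer the carbonyl. The forecaster concluded that the 3-cyanophenyl member would have the lower barrier, and it guessed a definite size for the gap.

What follows is electronic energy at ωB97M-V/def2-TZVP on geometries from B3LYP-D3(BJ)/def2-SVP in the gas phase, with each barrier counted from the separated molecules, wherever nothing else is named. On the direction of the difference, the blind forecast that the 3-cyanophenyl member would have the lower barrier does not hold: the barrier in electronic energy above the separated molecules at ωB97M-V/def2-TZVP//B3LYP-D3(BJ)/def2-SVP in the gas phase for the 3-cyanophenyl member, 20.6 kcal/mol, is higher than that for the 1,3-dioxolan-2-yl member, 16.1 kcal/mol. The blind forecast of 2.0 kcal/mol for the gap by which the 3-cyanophenyl member would lie below the other, both barriers taken in electronic energy above the separated molecules at ωB97M-V/def2-TZVP//B3LYP-D3(BJ)/def2-SVP in the gas phase, came out 6.5 kcal/mol too large. For the pair, the barrier in electronic energy above the separated molecules at ωB97M-V/def2-TZVP//B3LYP-D3(BJ)/def2-SVP in the gas phase of the 1,3-dioxolan-2-yl member lies 4.5 kcal/mol below that of the 3-cyanophenyl member.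

The group stands on C9. The next question is the new bond at that atom. C6-C9 at the transition state of the 1,3-dioxolan-2-yl member, 2.01 Å, is shorter than that bond at the transition state of the 3-cyanophenyl member, 2.08 Å. The other new bond joins O7 to C5. C5-O7 at the transition state of the 1,3-dioxolan-2-yl member, 2.11 Å, is longer than that bond at the transition state of the 3-cyanophenyl member, 1.97 Å. For the progress of each bond, bond orders are Wiberg bond orders in the IAO basis, at B3LYP-D3(BJ)/def2-SVP. At the transition state of the 1,3-dioxolan-2-yl member, C5-O7 is less advanced than C6-C9. Taking the two forming bonds as a pair, the mean share of their change in bond order that the two forming bonds have made at the transition state of the 3-cyanophenyl member, 40%, and that at the transition state of the 1,3-dioxolan-2-yl member, 36%, are about the same. How evenly they change is a separate matter: the synchronicity at the transition state of the 3-cyanophenyl member, 0.88, is larger than that at the transition state of the 1,3-dioxolan-2-yl member, 0.71. Along the path, the transition state of the 3-cyanophenyl member is central, and the transition state of the 1,3-dioxolan-2-yl member is early. The ring products close the step, and the reaction energy in electronic energy between the separate, relaxed molecules of the two sides at ωB97M-V/def2-TZVP//B3LYP-D3(BJ)/def2-SVP in the gas phase for the 1,3-dioxolan-2-yl member, -38.6 kcal/mol, is lower than that for the 3-cyanophenyl member, -30.1 kcal/mol.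

Does the barrier go along with the C5-O7 distance at the transition state in this pair?

In this pair the lower barrier in electronic energy above the separated molecules at ωB97M-V/def2-TZVP//B3LYP-D3(BJ)/def2-SVP in the gas phase goes with the longer C5-O7 distance at the transition state.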